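Which bonds have to be made and broken in `CCC(=O)[N-:1][N+:8](C)=[CH2:6].CC[C:5]#[CH:9]>>CCC(=O)[N:1]1[N:8](C)[CH2:6][CH:9]=[C:5]1CC`, and how high is the barrier?

As drawn, from left to right, this step is a 1,3-dipolar cycloaddition of an azomethine imine to an alkyne.

C6-C9 is a new bond, joining the methylene end of the azomethine imine to the alkyne carbon that bears hydrogen. N1-C5 is the other new bond, joining the anionic nitrogen to the alkyne carbon that bears the ethyl group. No bond breaks outright. C6-N8, drawn double, drops to a single bond, and C9-C5, drawn triple, becomes a double bond.

Now look at what sits at the reacting atoms. The azomethine imine has a formal negative charge on N1 and a formal positive charge on N8. N1 bears a propanoyl group, and N8 bears a methyl group. The alkyne is terminal, with one hydrogen on C9. Neither nitrogen has a formal charge in the product, where N1, N8, C6, C9 and C5 make up a five-membered ring.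

Barriers are heights above the separated molecules; every structure stays as optimised in the gas phase; a solvent model changes the energy alone; all barriers rest on electronic energies from B3LYP-D3(BJ)/def2-SVP. This step's barrier stands at 6.7 kcal/mol in the gas phase and at 8.8 kcal/mol in a conductor-like polarizable continuum model of acetonitrile: a change of +2.1 kcal/mol. With 187 steps of this class counted, this change of medium moves the barrier by +3.1 kcal/mol in the median; +1.7 kcal/mol to +5.7 kcal/mol covers eight of ten steps; this step is one of the counted; it lies within that span. With a further step of the class in view, the barrier in the conductor-like model of acetonitrile is estimated as the one in the gas phase plus 3.1 kcal/mol; the margin that goes with the estimate is 2.6 kcal/mol, the farthest that the span runs from its median; that margin is on the change of medium alone; more than half of the median shift is margin here (2.6 kcal/mol of 3.1 kcal/mol): the direction carries to a further step, the size much less so. For the step at hand, 6.7 kcal/mol plus 3.1 kcal/mol gives 9.8 kcal/mol; in the conductor-like model of acetonitrile the calculation finds 8.8 kcal/mol; the gap, 1.0 kcal/mol, lies inside the margin; had nothing been added, 2.1 kcal/mol would lie between the two.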